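`O=[N+]([O-])c1ccc([N:4]=[N+:6]=[N-:3])cc1.C[C:1]#[C:2]Br`

Draw the two azides side by side and one thing differs: the group on N4. In `O=[N+]([O-])c1ccc([N:4]=[N+:6]=[N-:3])cc1` N4 carries a 4-nitrophenyl ring, with the nitro group on the ring opposite N4. In `CC(C)(C)[N:4]=[N+:6]=[N-:3]` the same nitrogen carries a tert-butyl group. The partner in both cases is `C[C:1]#[C:2]Br`, with a methyl group on C1 and bromine on C2. The reaction as drawn for the aryl case is `O=[N+]([O-])c1ccc([N:4]=[N+:6]=[N-:3])cc1.C[C:1]#[C:2]Br>>C[c:1]1[n:4](-c2ccc([N+](=O)[O-])cc2)[n:6][n:3][c:2]1Br`, and the tert-butyl case is drawn the same way. Two bonds form, N4-C1 and N3-C2. The group that changes sits on an atom that gains a bond. In the product it stands on the ring nitrogen next to the carbon with the methyl group.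

The forecaster reasoned that a 4-nitrophenyl group would lower both frontier orbitals of the azide, and that the nitro group would especially depress the unoccupied one. It expected the bromine lone pair to keep the occupied orbital of the alkyne reasonably high. It reasoned that the azide would act best as the acceptor, and it thought the nitrophenyl azide would do that job far better than the tert-butyl azide. The forecaster argued that an alkyl group would only push electron density into the azide. The forecaster expected a further effect at N4. It pictured the tert-butyl group meeting extra repulsion from the methyl group on C1, and it thought a flat aryl ring could twist aside. It expected the aryl azide to lose a little conjugation on bending, and it judged that this would offset part of the advantage. The forecaster concluded that the 4-nitrophenyl member would have the lower barrier, and it guessed a figure for the gap.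

From here on, energies are given in electronic energy at ωB97M-V/def2-TZVP//B3LYP-D3(BJ)/def2-SVP in the gas phase, unless something else is named, and a barrier is counted from the separated molecules. Concerning the order of the two barriers, the blind forecast that the 4-nitrophenyl member would have the lower barrier holds: the barrier in electronic energy above the separated molecules at ωB97M-V/def2-TZVP//B3LYP-D3(BJ)/def2-SVP in the gas phase for the 4-nitrophenyl member, 21.6 kcal/mol, is lower than that for the tert-butyl member, 22.8 kcal/mol. The blind forecast of 2.5 kcal/mol for the gap by which the 4-nitrophenyl member would lie below the other, both barriers taken in electronic energy above the separated molecules at ωB97M-V/def2-TZVP//B3LYP-D3(BJ)/def2-SVP in the gas phase, came out 1.3 kcal/mol too large, which counts as a hit. In the calculation, the barrier in electronic energy above the separated molecules at ωB97M-V/def2-TZVP//B3LYP-D3(BJ)/def2-SVP in the gas phase of the 4-nitrophenyl member lies 1.2 kcal/mol below that of the tert-butyl member.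

Now the transition states. By bond order is meant the Wiberg bond order in the IAO basis, at B3LYP-D3(BJ)/def2-SVP. The transition state is early in both members. The bond to ask about at the changed nitrogen is N4-C1, and its partner at the open end of the azide is N3-C2. In the aryl case, N4-C1 at the transition state of the 4-nitrophenyl member, 2.31 Å, is longer than N3-C2, 2.12 Å. With the other group on N4, N4-C1 at the transition state of the tert-butyl member, 2.29 Å, is longer than N3-C2, 2.12 Å. Set side by side, the two members are about the same in the N4-C1 distance, the N3-C2 distance and the mean share of their change in bond order that the two forming bonds have made, all at the transition state. By bond order, at the transition state of the tert-butyl member, N3-C2 and N4-C1 are about equally far along. How evenly the two bonds change comes out as a synchronicity of 0.88 at the transition state of the 4-nitrophenyl member and a synchronicity of 0.93 at the transition state of the tert-butyl member.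

The two paths end at `Cc1c(Br)nnn1-c1ccc([N+](=O)[O-])cc1` and `Cc1c(Br)nnn1C(C)(C)C`. For these two products, the reaction energy in electronic energy between the separate, relaxed molecules of the two sides at ωB97M-V/def2-TZVP//B3LYP-D3(BJ)/def2-SVP in the gas phase for the tert-butyl member, -74.9 kcal/mol, is lower than that for the 4-nitrophenyl member, -72.6 kcal/mol. For a second look at the two barriers, the barrier in electronic energy above the separated molecules at B3LYP-D3(BJ)/def2-SVP in the gas phase for the tert-butyl member, 17.6 kcal/mol, is higher than that for the 4-nitrophenyl member, 16.0 kcal/mol.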